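`COC(=O)c1ccc(/[N:9]=[C:6](\C)[N:8]=[N+:1]=[N-:2])cc1`

Notes to self, reading the drawing before anything else. N9 carries the aryl group, a benzene ring with a methyl ester in the para position relative to N9. C6 carries a methyl group. N9 and C6 are joined by a double bond in the reactant, and C6 is also bonded to N8, the start of the azide chain. That chain runs N8, N1, N2: N1 is the central nitrogen with the formal plus charge, and N2 is the terminal one with the formal minus charge. So C6 has three neighbours: the methyl carbon, N9 and N8. None of the five atoms N9, C6, N8, N1 and N2 bears a hydrogen.

The reactant is `COC(=O)c1ccc(/N=C(\C)N=[N+]=[N-])cc1`. The whole change, with labels, is `COC(=O)c1ccc(/[N:9]=[C:6](\C)[N:8]=[N+:1]=[N-:2])cc1>>COC(=O)c1ccc(-[n:9]2[c:6](C)[n:8][n:1][n:2]2)cc1`. One molecule goes in and one comes out, with the same atoms, so the product is an isomer of the reactant. The terminal nitrogen of the azide chain ends up bonded to the aryl-bearing nitrogen: N9-N2 forms. C6-N8 gains double-bond character. N9-C6 drops to a single bond. No bond breaks in the drawing.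

The product is `COC(=O)c1ccc(-[n:9]2[n:2][n:1][n:8][c:6]2C)cc1`, a tetrazole. Its ring has five members, four nitrogens and one carbon. Going round it: N9, C6, N8, N1, N2, and back to N9. The aryl group stays on N9, now a ring nitrogen, and the methyl group stays on C6, the ring carbon. N8, N1 and N2 carry no substituent. The methyl ester is untouched, still para to N9 on the benzene ring. The formal charges of the azide chain are gone from the product as drawn.

For this reaction's class there is a card, counted over 31 reactions that we computed ourselves; as drawn, each is an azide-tetrazole ring closure, and each has a path that joins its two ends; all of them start from an acetimidoyl azide. A barrier counts from the minimum at the reactant end of the path; all energies are electronic, at ωB97M-V/def2-TZVP//B3LYP-D3(BJ)/def2-SVP in the gas phase. On the card the middle eight tenths of the barriers run from 13.7 kcal/mol to 15.7 kcal/mol, around a median of 15.1 kcal/mol. How far such an estimate carries, the members show: left out in turn and given the median of the others, they are missed by 0.8 kcal/mol on the mean; for 97% of them the estimate lies within two kcal/mol. This reaction's own estimate, made without it, is 15.0 kcal/mol. Its calculated barrier is 15.3 kcal/mol. Against the card's middle eight tenths this barrier lies inside the span. The estimate is 0.3 kcal/mol too low; this miss is smaller than the card's mean error, 0.8 kcal/mol. At the saddle point, N9-N2 measures 2.13 Å to 2.19 Å in eight of ten of the card's reactions, 2.16 Å by the card's estimate and 2.15 Å in the calculation. The saddle point is early, judged by how far the bond changes have come.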